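Which groups sit on and next to the reacting atoms of this step, `CC[C:7](=[O:3])/[C:1](C(F)(F)F)=[C:8](/C)[O:5][SiH:9](C)C>>CC/[C:7]([O:3][SiH:9](C)C)=[C:1](\C(F)(F)F)[C:8](C)=[O:5]`?

As drawn, from left to right, this step is a 1,5-shift of a silyl group between the two oxygens of a silyl enol ether of a 1,3-dicarbonyl compound.

The reactant has a chain of three carbons, C7, C1 and C8, with an oxygen on each end carbon. C7 carries an ethyl group and is doubly bonded to O3. C8 carries a methyl group and is singly bonded to O5. The central carbon, C1, carries a trifluoromethyl group and is doubly bonded to C8.

Where does the silicon stand? Si9 is bonded to O5 and bears one hydrogen and two methyl groups. These three substituents stay on Si9 on both sides of the arrow. O3 is a carbonyl oxygen, and C7 is its sole neighbour in the reactant.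

Which bonds change? The O5-Si9 bond breaks and the O3-Si9 bond forms. The O3-C7 bond drops to a single bond, and the C7-C1 bond rises to a double bond. On the other side of C1, the C1-C8 bond drops to a single bond, and the C8-O5 bond rises to a double bond. The ethyl, methyl and trifluoromethyl groups on the chain stay attached to the carbons that carry them.

What is new in the product? Si9 now stands on O3, and O5 is a carbonyl oxygen on C8. C7 now bears the silylated oxygen and has its double bond to C1.

On geometries from B3LYP-D3(BJ)/def2-SVP throughout: electronic energies in the gas phase, with barriers from the reactant at its lowest located minimum. 5.4 kcal/mol at B3LYP-D3(BJ)/def2-SVP, 5.3 kcal/mol at ωB97M-V/def2-TZVP: this step's barrier moves by -0.1 kcal/mol between the two. Eight of ten of the 49 steps of its class computed alike show a move between -0.5 kcal/mol and +0.5 kcal/mol, with a median of +0.1 kcal/mol: this step lies inside that span. A small median move, +0.1 kcal/mol: on a next step of this class computed alike allow for 0.6 kcal/mol around the barrier at B3LYP-D3(BJ)/def2-SVP with the median added: so near the sum came to the barrier at ωB97M-V/def2-TZVP in eight of ten or more of these steps. On this step itself 5.4 kcal/mol with the median added gives 5.5 kcal/mol, 0.2 kcal/mol from the 5.3 kcal/mol at ωB97M-V/def2-TZVP: within that allowance.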